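`O=[C:9]=[CH:5]Cl.C[C:2](F)=[C:4]=O>>C[C@@:2]1(F)[C:9](=O)[C@@H:5](Cl)[C:4]1=O`

`O=[C:9]=[CH:5]Cl.CO[C:2](C)=[C:4]=O>>CO[C@@:2]1(C)[C:9](=O)[C@H:5](Cl)[C:4]1=O`

One class holds both reactions shown: taken from left to right as drawn, either one is a [2+2] cycloaddition of two ketenes to a cyclobutane-1,3-dione.

The fluoro member has a fluorine atom on C2 where the methoxy member has a methoxy group, bound through its oxygen; this is the one group changed between the two reactions. The left-hand side of each reaction has two ketenes. In the chlorine-bearing ketene, C9 is the carbonyl carbon and C5 the end carbon, which bears the chlorine and a hydrogen. In the partner ketene, C4 is the carbonyl carbon and C2 the end carbon, which bears a methyl group and the varied group. The right-hand side of each reaction is one molecule: a four-membered ring running C2, C9, C5, C4, with carbonyl groups on C9 and C4. For both members, the right-hand side has two bonds that the left-hand side lacks, C5-C4 and C9-C2. C5-C9 drops to a single bond, and C2-C4 drops to a single bond. The varied group stands directly on C2 on both sides, an atom whose bonds change. On the right-hand side, C2 is a ring atom bonded to C9 and C4.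

Which member has the lower, that is the more negative, reaction energy is said only for differences above 1.0 kcal/mol; right-hand side less left-hand side, taken between the separate, relaxed molecules of the two sides: that is either member's reaction energy; the four reaction energies are computed at B3LYP-D3(BJ)/def2-SVP for the gas phase; the same structures, optimised at B3LYP-D3(BJ)/def2-SVP, are used for both kinds of energy, and the harmonic frequencies come from that level; in the free energies the temperature is 298.15 K and each molecule is an ideal gas at 1 atm; both reactions join two molecules into one; the entropy lost with the free motion of two molecules enters only the free energy, with a plus sign. The fluoro member's reaction energy in electronic energy amounts to -39.5 kcal/mol, the methoxy member's to -39.0 kcal/mol; neither is named as the lower, since 0.5 kcal/mol is too close to call. In free energy, -23.2 kcal/mol is computed as the reaction energy of the fluoro member, -22.1 kcal/mol as that of the methoxy member; the difference comes to 1.1 kcal/mol, and the lower value belongs to the fluoro member. Subtracting the fluoro member's reaction energy from the methoxy member's gives the energy of a formal exchange: the methoxy member's reaction forwards, the fluoro member's backwards. On going from electronic energy to free energy the reaction energy of the fluoro member shifts by +16.3 kcal/mol, the one of the methoxy member by +16.9 kcal/mol; with its sign, the difference is +0.5 kcal/mol before and +1.1 kcal/mol after the change, 0.6 kcal/mol apart. Within the class (31 counted pairs from 32 reactions), signs aside, the median is 16.9 kcal/mol for a reaction energy's shift and 0.5 kcal/mol for a difference's change, and 0.8 kcal/mol bounds the change in eight pairs out of ten; for the 25 pairs that can be ranked in electronic energy, the ranking in free energy is the same in 24, reversed in none and too close to call in 1; the pairs counted for the class include this pair. If a further pair from the class is to be judged, the difference in free energy can be put equal to the one in electronic energy, a rule that is off by 0.8 kcal/mol or less eight times out of ten; of the 25 ranked pairs the ranking survives in 24; a difference changes by 0.5 kcal/mol in the median, a reaction energy on its own shifts by 16.9 kcal/mol: at least twice as much; the accuracy of the harmonic treatment is not what these counts test. This pair: a change of 0.6 kcal/mol in the difference, within the 0.8 kcal/mol that covers eight pairs in ten; and a ranking is possible in free energy (the fluoro member lower) but not in electronic energy.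

How often such an estimate holds was counted on some computed cases of the class; for further cases it may hold less often.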